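Two bonds change hands in `C[C:7](C)=[CH:2][C:8](=[O:3])[O:9]N>>C[C:7](C)([O:9]N)[CH:2]=[C:8]=[O:3]`. As drawn, the starting molecule is an unsaturated ester whose alkene carbon carries two methyl groups and whose ester oxygen carries an amino group. The product is a ketene with the aminooxy group on a saturated carbon. C7-O9 forms and C8-O9 breaks.

The Wiberg bond orders (IAO basis, at B3LYP-D3(BJ)/def2-SVP) of the bonds that change, each at the reactant end of the path, at the transition state and at the product end: C7-O9 0.02, 0.45, 0.93; C8-O9 1.06, 0.61, 0.01; C7-C2 1.78, 1.18, 0.94; C8-C2 1.05, 1.41, 1.73; C8-O3 1.72, 1.80, 2.03.

Over the bonds that form or break (C7-O9 and C8-O9), and not over those that only change their order, the synchronicity at the transition state comes to 0.95; at 1 all of them would have gone through the same share of their change in bond order.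

Atom by atom, the IAO charge, at B3LYP-D3(BJ)/def2-SVP, in e at the reactant end of the path, the transition state, the product end: C7 0.09, 0.27, 0.27; C2 -0.23, -0.40, -0.38; C8 0.49, 0.43, 0.43; O9 -0.26, -0.28, -0.34; O3 -0.46, -0.42, -0.29.

C2 is the alkene carbon that carries a hydrogen and sits between the dimethyl-substituted carbon and the carbonyl carbon; on the way to the transition state C2 has become more negative by 0.17 e: the largest such shift among the labelled atoms.

C7 is the carbon with the two methyl groups, the one that receives the aminooxy oxygen; on the way to the transition state C7 has become more positive by 0.18 e: the largest such shift among the labelled atoms.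

By the transition state the larger part of the shift in charge on the labelled atoms has taken place.

Reactant end of the path, transition state, product end: in that order, the sum of the Wiberg orders of the changing bonds that end at one atom: C2 (C7-C2 and C8-C2): 2.83, 2.59, 2.67, the transition state's neither the lowest nor the highest of the three by as much as 0.10; C7 (C7-O9 and C7-C2): 1.80, 1.63, 1.87, the transition state's the lowest of the three.

For the passage of the aminooxy group from the carbonyl carbon to the dimethyl-substituted carbon, the calculation gives a barrier in electronic energy above the minimum at the reactant end of the path at ωB97M-V/def2-TZVP//B3LYP-D3(BJ)/def2-SVP in the gas phase that comes to 54.8 kcal/mol.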